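`C[S@+:5]([CH-:2]c1ccco1)[C:4](C)(C)[CH3:6]>>C[S:5][CH2:2]c1ccco1.C[C:4](C)=[CH2:6]`

`COC(=O)C[CH-:2][S@@+:5](C)[C:4](C)(C)[CH3:6]>>COC(=O)C[CH2:2][S:5]C.C[C:4](C)=[CH2:6]`

Taken from left to right as drawn, each of the two reactions is an alpha',beta elimination of a free sulfonium ylide over five centres, the ylide carbon taking the beta hydrogen, giving an alkene and a sulfide.

The single change between the two reactions is the group on C2: the 2-furyl member carries a furan ring there, joined through the ring carbon next to the ring oxygen, and the (methoxycarbonyl)methyl member carries a methylene carbon that bears a methyl ester. On the left-hand side of each reaction stands one molecule, a sulfonium ylide. Its S5 holds the positive formal charge and is bonded to a methyl group, to C2 and to C4, the quaternary carbon of a tert-butyl group. Its C2 holds the negative formal charge, C6 is one of the three methyl carbons on C4, and H6 is a hydrogen on C6. On the right-hand side stand two neutral molecules, a sulfide and an alkene. The right-hand side has the new H6-C2 bond, and C6-C4 rises to a double bond. The H6-C6 and C4-S5 bonds are gone. On both sides the changed group is attached directly to C2, an atom whose bonds change. The ring oxygen of the 2-furyl member and the ester of the (methoxycarbonyl)methyl member stand further off.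

Both reaction energies are defined alike: the difference between the separate, relaxed molecules of the two sides, with the left-hand side subtracted; the four reaction energies are electronic energies, computed at B3LYP-D3(BJ)/def2-SVP; lower means further towards the negative; at 1.0 kcal/mol or less apart, two reaction energies are too close to call; reactants and products keep their gas-phase structures, and the solvent model is applied to these in a single-point calculation.

In the gas phase the reaction energy of the 2-furyl member is -20.7 kcal/mol and that of the (methoxycarbonyl)methyl member -29.9 kcal/mol: the (methoxycarbonyl)methyl member is lower in reaction energy by 9.2 kcal/mol.

The 2-furyl member's reaction energy in a conductor-like polarizable continuum model of toluene amounts to -20.9 kcal/mol, the (methoxycarbonyl)methyl member's to -30.5 kcal/mol; the two differ by 9.6 kcal/mol, with the (methoxycarbonyl)methyl member the lower.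

The difference, the (methoxycarbonyl)methyl member's reaction energy less the 2-furyl member's, is itself a reaction energy: that of a formal exchange, the (methoxycarbonyl)methyl member's reaction run forwards and the 2-furyl member's run backwards.

As the medium changes, the 2-furyl member's reaction energy shifts by -0.2 kcal/mol, the (methoxycarbonyl)methyl member's by -0.6 kcal/mol; the difference reads -9.2 kcal/mol in the gas phase and -9.6 kcal/mol in the conductor-like model of toluene and so changes by 0.4 kcal/mol.

For 45 counted pairs from 38 reactions of the class, 0.2 kcal/mol is the median size of a difference's change, 0.5 kcal/mol that of a reaction energy's shift; in eight pairs out of ten the change is 0.5 kcal/mol or less; ranking is possible in the gas phase for 33 pairs: in the conductor-like model of toluene the ranking comes out the same in 32, opposite in none, too close to call in 1; the pairs counted for the class include this pair.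

If a further pair from the class is to be judged, the difference in the gas phase serves as the estimate in the conductor-like model of toluene, to within 0.5 kcal/mol eight times out of ten; the ranking is kept in 32 of 33 ranked pairs; single reaction energies are shifted at least twice as much, 0.5 kcal/mol against 0.2 kcal/mol in the median; the counts compare one setting with the other and give no verdict on the continuum model.

In this pair the difference changes by 0.4 kcal/mol, within the rule's 0.5 kcal/mol; and the (methoxycarbonyl)methyl member keeps the lower reaction energy from the gas phase to the conductor-like model of toluene.

How often such an estimate holds was counted on some computed cases of the class; for further cases it may hold less often.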